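Start with the groups in `CO[C@@:6]1(C)[CH:4]=[CH:7][C:2]1=O>>CO/[C:6](C)=[CH:4]/[CH:7]=[C:2]=O`: a methoxy group and a methyl group sit on C6, and the carbonyl oxygen sits on C2, the ring neighbour of C6. As drawn, from left to right, this step is an electrocyclic ring opening of a cyclobutenone to a vinylketene.

The reactant is a four-membered ring made of carbon atoms alone. Going round it, the ring runs from C6 to C4, on to C7, on to C2 and back to C6. C4 and C7 are the two alkene carbons, each with one hydrogen, and the ring double bond joins them. C2 is the ketone carbon, bonded to its oxygen, to C7 and to C6. C6 carries no hydrogen. Its four partners are the methoxy oxygen, the methyl carbon, C4 and C2, all different, so C6 is a stereocentre as drawn, with one definite configuration.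

One bond breaks in this step: C2-C6 breaks, so the ring opens and the product is an open chain. No new pair of atoms becomes bonded, and the other three changes are changes of order between atoms that are already neighbours. C2-C7 rises to a double bond, which leaves C2 as the central carbon of the ketene, doubly bonded to both C7 and its oxygen. C4-C6 rises to a double bond, which turns C6 into an alkene carbon that still holds the methoxy and methyl groups, and the stereocentre is gone. C7-C4 drops to a single bond, and C4 and C7 each keep their hydrogen.

B3LYP-D3(BJ)/def2-SVP for energies, geometries and harmonic frequencies alike, an ideal gas at 298.15 K and 1 atm; in this class one molecule passes through the saddle point, and barriers count from the reactant at its lowest located minimum. The Gibbs free energy of activation is the electronic barrier plus the changes in zero-point energy and thermal enthalpy, plus the entropy term, which is minus the temperature times the change in entropy. 23.3 kcal/mol in electronic energy, 21.5 kcal/mol in free energy: a correction of -1.8 kcal/mol. The entropy term alone comes to -0.3 kcal/mol: a single molecule keeps its translation and nearly all its rotation on the way to the saddle point. 606 reactions counted for the class: a median correction of -1.8 kcal/mol, four in five between -2.4 kcal/mol and -1.3 kcal/mol; here it lies inside that range. Taking 1.8 kcal/mol off the electronic barrier of each of these reactions gave the one in free energy to within 0.6 kcal/mol in at least four cases in five: the margin to keep. Here: 21.5 kcal/mol with the median correction, 21.5 kcal/mol by the calculation: 0.0 kcal/mol apart, inside the margin.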